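`[N-:5]=[N+:8]=[O:7].COC[C:6](C(=O)OC)=[CH2:1]`

Notes to self, start at the alkene: one carbon of the double bond, C6, carries two groups, a methyl ester group and a methoxymethyl group, while the other carbon, C1, is a methylene end with two hydrogens. The second molecule is a chain of three atoms: N5 at one end with the formal minus charge, N8 in the middle with the formal plus charge, O7 at the other end. The whole step as drawn, labels on the reacting atoms: `[N-:5]=[N+:8]=[O:7].COC[C:6](C(=O)OC)=[CH2:1]>>COC[C@@:6]1(C(=O)OC)[O:7][N:8]=[N:5][CH2:1]1`.

As drawn, from left to right, this step is a 1,3-dipolar cycloaddition of nitrous oxide to an alkene.

Now the bonds, read straight off the drawing. Both ends of the chain find a carbon. The new bond O7-C6 forms at the carbon with the two groups. The new bond N5-C1 forms at the methylene end. So the oxygen end of the chain goes to the substituted carbon, and the nitrogen end goes to the carbon with the hydrogens. C6-C1 drops to a single bond. O7-N8 drops to a single bond. N5 and N8 are joined by a double bond on both sides of the arrow as drawn, and the formal charges on N5 and N8 are gone on the right-hand side.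

Nothing leaves: every atom of both molecules stands in the product, and no hydrogen changes place. The ester group and the methoxymethyl group keep all of their own bonds.

What is new in the product is a ring of five atoms holding one oxygen, two nitrogens and two carbons. C6 now bears O7, C1, the ester group and the methoxymethyl group, four different substituents, and the product is drawn as one of its two mirror forms.

Counted from the separated molecules; in this class two molecules meet at the saddle point; all at B3LYP-D3(BJ)/def2-SVP, geometries and harmonic frequencies too, as ideal gases at 298.15 K and 1 atm each. Added here are the changes in zero-point energy and thermal enthalpy and the entropy term, which is minus the temperature times the change in entropy. In electronic energy 22.4 kcal/mol, in free energy 34.3 kcal/mol: this reaction's correction comes to +11.9 kcal/mol. The entropy term alone comes to +11.8 kcal/mol: at the saddle point two molecules move as one unit, and free motion has turned into vibration. In the 76 reactions counted for this class the median correction is +12.0 kcal/mol, four in five from +11.7 kcal/mol to +12.3 kcal/mol; here it lies inside that range. What to try on a further reaction of the class: add 12.0 kcal/mol, allow a margin of 0.3 kcal/mol; at least four cases in five stayed inside that. 22.4 kcal/mol plus 12.0 kcal/mol makes 34.4 kcal/mol; computed: 34.3 kcal/mol; the gap, 0.1 kcal/mol, lies inside the margin.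

How often such an estimate holds was counted on some computed cases of the class; for further cases it may hold less often.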